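Look first at the reactant as drawn, `Fc1cc(F)cc(-[c:7]2[n:5][n:9][n:6](-c3ccccc3)[n:1]2)c1`. You have a five-membered ring of one carbon and four nitrogens: C7, N5, N9, N6 and N1. What sits on that ring? C7 carries a benzene ring with two fluorine atoms, each meta to the point of attachment. N6 carries a plain phenyl group. N5, N9 and N1 carry no group at all.

Now put the product side next to it: `Fc1cc(F)cc([C:7]#[N+:1][N-:6]c2ccccc2)c1` and `[N:5]#[N:9]`. Which bonds must go? C7-N5 breaks and N6-N9 breaks, and N5 and N9 leave as a molecule of their own. In the products you find C7-N1 drawn as a triple bond and N9-N5 drawn as a triple bond. Both aromatic groups stay where they were, on C7 and on N6.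

Where does the saddle point of this step come from? It was optimised at B3LYP-D3(BJ)/def2-SVP, and so were the minima on both sides. Every other level you meet here is a single point on those geometries. Two questions are open. How high is this saddle point? And how far does that number differ from level to level, for the barrier and for the reaction energy?

Start at home. What follows is electronic energy at B3LYP-D3(BJ)/def2-SVP in the gas phase wherever nothing else is named, with each barrier counted from the reactant at its lowest located minimum. For this ring opening the calculation finds a barrier of 39.3 kcal/mol in electronic energy above the reactant at its lowest located minimum at B3LYP-D3(BJ)/def2-SVP in the gas phase. The step also has a reaction energy in electronic energy between the separate, relaxed molecules of the two sides at B3LYP-D3(BJ)/def2-SVP in the gas phase that comes to 22.5 kcal/mol.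

Now the single points, one level after another. What does M06-2X/def2-TZVP give? The saddle point stands at a barrier of 46.4 kcal/mol in electronic energy above the reactant at its lowest located minimum at M06-2X/def2-TZVP//B3LYP-D3(BJ)/def2-SVP in the gas phase. For the whole step you get a reaction energy in electronic energy between the separate, relaxed molecules of the two sides at M06-2X/def2-TZVP//B3LYP-D3(BJ)/def2-SVP in the gas phase that comes to 19.1 kcal/mol. And the shift? Set against B3LYP-D3(BJ)/def2-SVP, M06-2X/def2-TZVP//B3LYP-D3(BJ)/def2-SVP raises the barrier, counted from the reactant at its lowest located minimum, by 7.1 kcal/mol, both in electronic energy in the gas phase.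

Take PBE0-D3(BJ)/def2-TZVP next. Here the saddle point comes out with a barrier of 45.7 kcal/mol in electronic energy above the reactant at its lowest located minimum at PBE0-D3(BJ)/def2-TZVP//B3LYP-D3(BJ)/def2-SVP in the gas phase. The two sides are separated by a reaction energy in electronic energy between the separate, relaxed molecules of the two sides at PBE0-D3(BJ)/def2-TZVP//B3LYP-D3(BJ)/def2-SVP in the gas phase that comes to 27.1 kcal/mol. Its shift is plain too: set against B3LYP-D3(BJ)/def2-SVP, PBE0-D3(BJ)/def2-TZVP//B3LYP-D3(BJ)/def2-SVP raises the barrier, counted from the reactant at its lowest located minimum, by 6.5 kcal/mol, both in electronic energy in the gas phase.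

The last two levels carry one functional name with two basis sets, so take them as a pair, the smaller name first. With ωB97X-D/def2-SVP the calculation arrives at a barrier of 51.1 kcal/mol in electronic energy above the reactant at its lowest located minimum at ωB97X-D/def2-SVP//B3LYP-D3(BJ)/def2-SVP in the gas phase. The step then has a reaction energy in electronic energy between the separate, relaxed molecules of the two sides at ωB97X-D/def2-SVP//B3LYP-D3(BJ)/def2-SVP in the gas phase that comes to 30.1 kcal/mol. What is the shift? Set against B3LYP-D3(BJ)/def2-SVP, ωB97X-D/def2-SVP//B3LYP-D3(BJ)/def2-SVP raises the barrier, counted from the reactant at its lowest located minimum, by 11.8 kcal/mol, both in electronic energy in the gas phase.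

Change the basis set to reach ωB97X-D/def2-TZVP, and you have a barrier of 47.8 kcal/mol in electronic energy above the reactant at its lowest located minimum at ωB97X-D/def2-TZVP//B3LYP-D3(BJ)/def2-SVP in the gas phase. The two sides now stand at a reaction energy in electronic energy between the separate, relaxed molecules of the two sides at ωB97X-D/def2-TZVP//B3LYP-D3(BJ)/def2-SVP in the gas phase that comes to 23.3 kcal/mol. One shift remains for you to note: set against B3LYP-D3(BJ)/def2-SVP, ωB97X-D/def2-TZVP//B3LYP-D3(BJ)/def2-SVP raises the barrier, counted from the reactant at its lowest located minimum, by 8.6 kcal/mol, both in electronic energy in the gas phase.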